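`Brc1ccc(/[CH:5]=[CH:6]\[CH2:4][O:9][C:8]#[N:3])cc1>>Brc1ccc([C@@H:5]([N:3]=[C:8]=[O:9])[CH:6]=[CH2:4])cc1`

`CC(C)O/[CH:5]=[CH:6]\[CH2:4][O:9][C:8]#[N:3]>>CC(C)O[C@@H:5]([CH:6]=[CH2:4])[N:3]=[C:8]=[O:9]`

The two reactions drawn here belong to one class: read from left to right, each is a [3,3]-sigmatropic rearrangement of an allylic cyanate or thiocyanate to an isocyanate or isothiocyanate.

The single change between the two structures is the group on C5: a para-substituted phenyl ring in the 4-bromophenyl member, an isopropoxy group in the isopropoxy member. Everything else is drawn alike. Each reactant carries a cyanate group, in which N3 is triple-bonded to C8 and C8 is bonded to O9. O9 is attached to the methylene carbon C4, and C4 is joined to C6 of the C6-C5 double bond. In both reactions the new bond N3-C5 forms and O9-C4 breaks. C4-C6 rises to a double bond and C6-C5 drops to a single bond. C8-O9 rises to a double bond, and N3-C8, triple in the reactant, is drawn double in the product. The changed group sits directly on a reacting atom: C5 is the atom that gains the bond to N3. In the 4-bromophenyl member a ring carbon is bonded to C5, and the bromine stands on the ring carbon opposite it. In the isopropoxy member the ether oxygen is bonded to C5. Each product is an isocyanate attached through N3 to C5, which also carries the changed group, one hydrogen and a terminal vinyl group made of C6 and C4.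

Two barriers that lie 1.0 kcal/mol or less apart count as too close to call; the two barriers have the same kind of zero: the reactant at its lowest located minimum; each structure is the one optimised at B3LYP-D3(BJ)/def2-SVP, whatever the level of its energy; the kind of energy and the medium stay the same throughout: electronic energy, in the gas phase. At B3LYP/def2-SVP the calculation gives 16.9 kcal/mol for the 4-bromophenyl member and 10.6 kcal/mol for the isopropoxy member: the isopropoxy member has the lower barrier, by 6.3 kcal/mol. For the 4-bromophenyl member the barrier at B3LYP-D3(BJ)/def2-SVP is 14.5 kcal/mol, for the isopropoxy member it is 9.3 kcal/mol; between the two lies a gap of 5.2 kcal/mol, the isopropoxy member being the lower. Between B3LYP/def2-SVP and B3LYP-D3(BJ)/def2-SVP the two barriers move by -2.4 kcal/mol (the 4-bromophenyl member) and -1.3 kcal/mol (the isopropoxy member); the gap, the isopropoxy member's barrier less the 4-bromophenyl member's, goes from -6.3 kcal/mol to -5.2 kcal/mol: a move of 1.1 kcal/mol. Among 209 counted pairs that 152 reactions of the class form, by size, the median move is 1.5 kcal/mol for a barrier and 0.5 kcal/mol for a gap, and eight gaps of ten move by 1.2 kcal/mol or less; among the 146 pairs with a called gap at B3LYP/def2-SVP the order is the same at B3LYP-D3(BJ)/def2-SVP for 134, the other way round for none and too close to call for 12; the count takes in this pair too. Should a further pair of this class come up, the gap at B3LYP-D3(BJ)/def2-SVP is estimated as the gap at B3LYP/def2-SVP, plus or minus 1.2 kcal/mol in eight cases of ten; a single barrier is another matter: its median move, 1.5 kcal/mol, is at least twice the gap's, 0.5 kcal/mol; these numbers are on the change of level alone, not on how true either level is. The gap of this pair moves by 1.1 kcal/mol, which lies within the 1.2 kcal/mol that covers eight cases of ten; the isopropoxy member has the lower barrier at B3LYP/def2-SVP and at B3LYP-D3(BJ)/def2-SVP alike: the order holds.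

How often such an estimate holds was counted on some computed cases of the class; for further cases it may hold less often.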